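I look at the drawing before anything else: `C/[N:2]=[C:7](\C(F)(F)F)[CH-:5][N+:6]#[C:4]c1ccccc1Cl>>C[n:2]1[c:7](C(F)(F)F)[cH:5][n:6][c:4]1-c1ccccc1Cl`. N2 carries a methyl group and is double-bonded to C7. C7 carries the trifluoromethyl group and is joined to C5. C5 carries one hydrogen and the formal negative charge. Its other neighbour is N6, which has the formal positive charge and a triple bond to C4. C4 carries a phenyl ring with chlorine on the carbon next to the point of attachment. So N2 and C4 stand at the two ends of one open chain. C4-N2 is the new bond. C5-C7 gains double-bond character. C7-N2 drops to a single bond, and C4-N6 drops from a triple to a double bond. The product has a five-membered ring.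

The step drawn here, read from left to right, is a ring closure of a C-imidoyl nitrile ylide to an imidazole.

Two things are open now. How high is the saddle point on the way to that ring? And which number do I mean when I say "the barrier"? I fix my convention here: unless something else is named, barriers are counted from the reactant at its lowest located minimum and given in electronic energy, in the gas phase, at ωB97M-V/def2-TZVP//B3LYP-D3(BJ)/def2-SVP. On that count, the calculation arrives at a barrier that comes to 0.7 kcal/mol in electronic energy above the reactant at its lowest located minimum at ωB97M-V/def2-TZVP//B3LYP-D3(BJ)/def2-SVP in the gas phase.

Next I take the kinds of energy one at a time. Zero-point energy is the vibrational energy a molecule keeps even in its ground vibrational state. With that term in place, I get a barrier that comes to 0.5 kcal/mol in electronic energy with zero-point energy above the reactant at its lowest located minimum at ωB97M-V/def2-TZVP//B3LYP-D3(BJ)/def2-SVP in the gas phase. At B3LYP-D3(BJ)/def2-SVP in the gas phase, electronic energy with zero-point energy in place of electronic energy moves the barrier, counted from the reactant at its lowest located minimum, by 0.2 kcal/mol: the two values count as about the same.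

Enthalpy is my next stop. Here I have a barrier that comes to -0.1 kcal/mol in enthalpy above the reactant at its lowest located minimum at ωB97M-V/def2-TZVP//B3LYP-D3(BJ)/def2-SVP in the gas phase. At B3LYP-D3(BJ)/def2-SVP in the gas phase, enthalpy in place of electronic energy moves the barrier, counted from the reactant at its lowest located minimum, by 0.8 kcal/mol: the two values count as about the same.

Then I move to free energy. The harmonic treatment yields a barrier that comes to 1.8 kcal/mol in free energy (harmonic, 1 atm) above the reactant at its lowest located minimum at ωB97M-V/def2-TZVP//B3LYP-D3(BJ)/def2-SVP in the gas phase. At B3LYP-D3(BJ)/def2-SVP in the gas phase, free energy (harmonic, 1 atm) in place of electronic energy raises the barrier, counted from the reactant at its lowest located minimum, by 1.1 kcal/mol.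

What happens when I treat the low modes differently? That treatment yields a barrier that comes to 1.3 kcal/mol in free energy (low modes after Grimme, 1 atm) above the reactant at its lowest located minimum at ωB97M-V/def2-TZVP//B3LYP-D3(BJ)/def2-SVP in the gas phase. At B3LYP-D3(BJ)/def2-SVP in the gas phase, free energy (low modes after Grimme, 1 atm) in place of electronic energy moves the barrier, counted from the reactant at its lowest located minimum, by 0.6 kcal/mol: the two values count as about the same.

The standard state is the last item on my list. The harmonic treatment now stands at a barrier that comes to 1.8 kcal/mol in free energy (harmonic, 1 M) above the reactant at its lowest located minimum at ωB97M-V/def2-TZVP//B3LYP-D3(BJ)/def2-SVP in the gas phase. The low-mode treatment stands at a barrier that comes to 1.3 kcal/mol in free energy (low modes after Grimme, 1 M) above the reactant at its lowest located minimum at ωB97M-V/def2-TZVP//B3LYP-D3(BJ)/def2-SVP in the gas phase.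

From where do I count? Every figure so far shares the zero I fixed at the start. The minimum at the reactant end of the path is a starting point of its own, and from there I get a barrier that comes to 0.7 kcal/mol in electronic energy above the minimum at the reactant end of the path at ωB97M-V/def2-TZVP//B3LYP-D3(BJ)/def2-SVP in the gas phase.

Where does the step lead? The step has a reaction energy that comes to -59.4 kcal/mol in electronic energy between the minima at the two ends of the path at B3LYP-D3(BJ)/def2-SVP in the gas phase. The step has a reaction energy that comes to -69.0 kcal/mol in electronic energy between the minima at the two ends of the path at ωB97M-V/def2-TZVP//B3LYP-D3(BJ)/def2-SVP in the gas phase.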